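`C=C[N:9]=[N+:8]=[N-:5].COC(=O)C[C:1]#[CH:4]`

Two bonds have to be made, N9-C4 and N5-C1, in the step `C=C[N:9]=[N+:8]=[N-:5].COC(=O)C[C:1]#[CH:4]>>C=C[n:9]1[n:8][n:5][c:1](CC(=O)OC)[cH:4]1`. No bond is drawn as breaking outright. N9 and N5 are the two ends of the azide chain of `C=C[N:9]=[N+:8]=[N-:5]`, with N8 between them, and the vinyl group stands on N9. C4 and C1 are the two carbons of the triple bond of `[CH:4]#[C:1]CC(=O)OC`; C4 carries hydrogen, and C1 carries the side chain with the ester group. C4-C1 and N8-N5 both end as ring bonds of the product. The product `C=Cn1cc(CC(=O)OC)nn1` carries a five-membered ring of three nitrogen atoms and two carbon atoms.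

The step drawn here, read from left to right, is a 1,3-dipolar cycloaddition of an azide to an alkyne.

How high is the barrier of this step? From which starting point is it counted, and what happens to the number when the same structures are taken to other levels?

Here the level is ωB97M-V/def2-TZVP//B3LYP-D3(BJ)/def2-SVP in the gas phase, energies are told in electronic energy and a barrier is measured from the separated molecules, save where something else is named. On that footing the step carries a 20.4 kcal/mol barrier in electronic energy above the separated molecules at ωB97M-V/def2-TZVP//B3LYP-D3(BJ)/def2-SVP in the gas phase. A second starting point is available, the complex that the two partners form at the reactant end of the path. From that minimum the same saddle point carries a 24.8 kcal/mol barrier in electronic energy above the complex of the two partners at ωB97M-V/def2-TZVP//B3LYP-D3(BJ)/def2-SVP in the gas phase. How far apart do the two zeros lie? Counted from the complex of the two partners the barrier in electronic energy at B3LYP-D3(BJ)/def2-SVP in the gas phase is 6.4 kcal/mol higher than counted from the separated molecules. The depth of the complex is no sharp number here: in a double-zeta basis close partners borrow each other's basis functions, and that lowers both the complex and the transition state by a few kcal/mol against the separated molecules.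

Now the level of theory, with every structure left as it stands. What does each level give for one and the same saddle point? With the saddle point and the minima on both sides kept as optimised at B3LYP-D3(BJ)/def2-SVP, the barrier in electronic energy above the separated molecules in the gas phase comes to 14.2 kcal/mol at B3LYP-D3(BJ)/def2-SVP, 17.1 kcal/mol at PBE0-D3(BJ)/def2-TZVP, 20.3 kcal/mol at ωB97X-D/6-311+G(d,p), 18.6 kcal/mol at ωB97X-D/def2-SVP and 20.4 kcal/mol at ωB97M-V/def2-TZVP. The reference for a shift is the level on which the geometries were optimised. Taking the levels in turn, going from B3LYP-D3(BJ)/def2-SVP to PBE0-D3(BJ)/def2-TZVP//B3LYP-D3(BJ)/def2-SVP, in electronic energy in the gas phase, raises the barrier, counted from the separated molecules, by 2.9 kcal/mol. Next, going from B3LYP-D3(BJ)/def2-SVP to ωB97X-D/def2-SVP//B3LYP-D3(BJ)/def2-SVP, in electronic energy in the gas phase, raises the barrier, counted from the separated molecules, by 4.4 kcal/mol. Likewise, going from B3LYP-D3(BJ)/def2-SVP to ωB97X-D/6-311+G(d,p)//B3LYP-D3(BJ)/def2-SVP, in electronic energy in the gas phase, raises the barrier, counted from the separated molecules, by 6.1 kcal/mol.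

That leaves the end of the path, where the ring stands complete. The step ends with a reaction energy of -68.6 kcal/mol in electronic energy between the minima at the two ends of the path at ωB97M-V/def2-TZVP//B3LYP-D3(BJ)/def2-SVP in the gas phase. The calculation adds a reaction energy of -66.5 kcal/mol in electronic energy between the minima at the two ends of the path at B3LYP-D3(BJ)/def2-SVP in the gas phase.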